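On the left of `CC(=O)OC[SiH2:6][C:7](C)=[O:4]>>CC(=O)OC[SiH2:6][O:4][C:7]C`, the reacting atoms are Si6, C7 and O4, and what stands on them can be read straight off the drawing. Si6 carries two hydrogens and a methylene group, and the other end of that methylene group holds the single-bonded oxygen of an acetate ester. The fourth bond of Si6 goes to C7. C7 is the carbonyl carbon of an acyl group: it bears a methyl group, the silicon and a double bond to O4. O4 is bonded to C7 alone. As drawn, from left to right, this step is a 1,2-shift of silicon from carbon to oxygen in an acylsilane.

The reactant is one molecule with two carbonyl groups, the acyl group on silicon and the ester group, and the chain between them runs through Si6, the methylene group and the ester oxygen. One bond breaks, one forms, and one changes its order. Si6-C7 breaks, and the silicon parts from the carbon that carried it. Si6-O4 forms, and the silicon now stands on the former carbonyl oxygen. C7-O4 drops to a single bond. Everything else stays as drawn: the two hydrogens and the methylene group remain on Si6, the methyl group remains on C7, and the ester group is the same on both sides. Both sides hold the same atoms, and no ring is drawn on either side. New in the product is the link from Si6 through O4 to C7: O4 now bears two single bonds, and C7, with the methyl group and O4 as its sole partners, is a neutral carbon with two bonds, a carbene carbon as drawn.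

The geometries come from B3LYP-D3(BJ)/def2-SVP; the barriers, electronic energies in the gas phase, count from the reactant at its lowest located minimum. At M06-2X/def2-TZVP this step's barrier is 29.9 kcal/mol, at ωB97M-V/def2-TZVP 29.8 kcal/mol: a move by -0.1 kcal/mol. Its class, 77 steps computed alike, has a median of -0.2 kcal/mol for that change, with eight of ten from -0.4 kcal/mol to 0.0 kcal/mol: this step lies inside that span. The class's median move, -0.2 kcal/mol, is small: what counts on a next step of this class computed alike is the allowance: the barrier at M06-2X/def2-TZVP with the median added came within 0.2 kcal/mol of the barrier at ωB97M-V/def2-TZVP in eight of ten or more of these steps. For this step the sum is 29.7 kcal/mol and the barrier at ωB97M-V/def2-TZVP 29.8 kcal/mol: 0.1 kcal/mol apart, within the allowance; taken as it is, the barrier at M06-2X/def2-TZVP misses that at ωB97M-V/def2-TZVP by 0.1 kcal/mol; this step is itself among the 77 steps counted.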